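The reaction `[H]/[N:4]=[CH:8]\NC.O=[CH:7][CH2:1][NH2:5]>>[NH:5]=[CH2:1].CN[CH:8]([NH2:4])[CH:7]=O` requires two new bonds, C7-C8 and H5-N4, and two bonds to break, C1-C7 and N5-H5. Beside these, C1-N5 rises to a double bond and C8-N4 drops to a single bond. In the aminoaldehyde, the chain runs from N5 through C1 to C7, and C7 carries the aldehyde oxygen. In the other partner, C8 is doubly bonded to N4 and also carries the nitrogen with the methyl group. The aldehyde carbon C7 thus passes from C1 to C8, and H5 passes from N5 to N4. What remains of the chain, C1 and N5, leaves as a small molecule of its own. At the saddle point the reacting atoms C1, C7, C8, N4, H5 and N5 form a ring of six atoms. This saddle point and the minima on both sides were optimised at B3LYP-D3(BJ)/def2-SVP, and every other level is a single point on those structures. How high does the saddle point stand above the separated molecules, what reaction energy lies between the two sides, and how far do these numbers differ from level to level?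

What follows is electronic energy at B3LYP-D3(BJ)/def2-SVP in the gas phase wherever nothing else is named, with each barrier counted from the separated molecules. For the saddle point, the calculation gives a 59.6 kcal/mol barrier in electronic energy above the separated molecules at B3LYP-D3(BJ)/def2-SVP in the gas phase. For the two sides, it has a reaction energy of 14.2 kcal/mol in electronic energy between the separate, relaxed molecules of the two sides at B3LYP-D3(BJ)/def2-SVP in the gas phase. The next level keeps the basis set and leaves the dispersion term out. The saddle point there comes out with a 65.9 kcal/mol barrier in electronic energy above the separated molecules at B3LYP/def2-SVP//B3LYP-D3(BJ)/def2-SVP in the gas phase. The two sides are separated by a reaction energy of 15.0 kcal/mol in electronic energy between the separate, relaxed molecules of the two sides at B3LYP/def2-SVP//B3LYP-D3(BJ)/def2-SVP in the gas phase. The dispersion term has its own entry: at B3LYP-D3(BJ)/def2-SVP, in electronic energy, the D3(BJ) dispersion term lowers the barrier, counted from the separated molecules, by 6.3 kcal/mol.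

Two further levels come next, each with a different basis set and a different density functional from those used so far. The first of them assigns the saddle point a 69.8 kcal/mol barrier in electronic energy above the separated molecules at M06-2X/def2-TZVP//B3LYP-D3(BJ)/def2-SVP in the gas phase. For the two sides, the same single points yield a reaction energy of 13.9 kcal/mol in electronic energy between the separate, relaxed molecules of the two sides at M06-2X/def2-TZVP//B3LYP-D3(BJ)/def2-SVP in the gas phase. Set against B3LYP-D3(BJ)/def2-SVP, M06-2X/def2-TZVP//B3LYP-D3(BJ)/def2-SVP raises the barrier, counted from the separated molecules, by 10.2 kcal/mol, both in electronic energy in the gas phase. The last level assigns the saddle point a 71.2 kcal/mol barrier in electronic energy above the separated molecules at ωB97M-V/def2-TZVP//B3LYP-D3(BJ)/def2-SVP in the gas phase. Its single points on the minima yield a reaction energy of 12.9 kcal/mol in electronic energy between the separate, relaxed molecules of the two sides at ωB97M-V/def2-TZVP//B3LYP-D3(BJ)/def2-SVP in the gas phase. Set against B3LYP-D3(BJ)/def2-SVP, ωB97M-V/def2-TZVP//B3LYP-D3(BJ)/def2-SVP raises the barrier, counted from the separated molecules, by 11.6 kcal/mol, both in electronic energy in the gas phase.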